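`C[C@H:4]1[CH:3]=[C:7](c2c(F)c(F)c(F)c(F)c2F)[O:6]1`

Take the four bonds O6-C4, C3-C4, C7-C3 and O6-C7 in `C[C@H:4]1[CH:3]=[C:7](c2c(F)c(F)c(F)c(F)c2F)[O:6]1>>C/[CH:4]=[CH:3]/[C:7](c1c(F)c(F)c(F)c(F)c1F)=[O:6]`: which of them have to be made, and which broken?

As drawn, from left to right, this step is a four-electron ring opening of a 2H-oxete.

Start with what you have on the left. You are looking at a four-membered ring of one oxygen and three carbons. O6 is joined to C4 and to C7, C4 is joined to C3, and C3 is joined to C7 by the double bond of the ring. What sits on these atoms? C4 is the saturated ring carbon: it carries a methyl group and one hydrogen, and the drawing gives it a defined configuration. C3 carries one hydrogen. C7 carries the pentafluorophenyl group, a benzene ring with fluorine on each of its five free positions, so C7 holds both the ring oxygen and the aryl group. O6 has two bonds, and both of them lie in the ring.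

Now read across the arrow. Is any atom added or taken away? No: the two structures are isomers, and you can follow every atom from one side to the other. Which bond disappears from the drawing? O6-C4 breaks. That is the one bond that goes, and no new connection between two atoms appears. The other three bonds keep their atoms and change their order. C3-C4 rises to a double bond. C7-C3 drops to a single bond. O6-C7 rises to a double bond. The four reacting atoms now form an open chain running from O6 through C7 and C3 to C4.

What is new on the right? The product is an open-chain ketone with a trans double bond, and C4, the stereocentre of the reactant, is now an alkene carbon bearing its methyl group and its hydrogen.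

In this class one molecule passes through the saddle point; level, geometries and harmonic frequencies: B3LYP-D3(BJ)/def2-SVP; an ideal gas, 298.15 K, 1 atm; barriers count from the reactant at its lowest located minimum. The Gibbs free energy of activation is the electronic barrier plus the changes in zero-point energy and thermal enthalpy, plus the entropy term, which is minus the temperature times the change in entropy. This reaction's barrier: 23.5 kcal/mol in electronic energy, 20.4 kcal/mol in free energy; the correction is -3.1 kcal/mol. One molecule keeps its translation and nearly all its rotation: the entropy term alone comes to -1.4 kcal/mol. In the 212 reactions counted for this class the median correction is -1.9 kcal/mol, four in five from -2.6 kcal/mol to -1.0 kcal/mol; here it lies under that range. For a further reaction of the class: its electronic barrier less 1.9 kcal/mol, margin 0.9 kcal/mol: enough in at least four of five counted reactions. For this reaction the median correction gives 21.6 kcal/mol, the computed barrier 20.4 kcal/mol: a gap of 1.2 kcal/mol, outside the margin.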